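What could the forecaster see? The structures, the bonds that change, the level and the medium. What could it not see? Any number of the calculation. I start where it started, from the drawn step: `c1cc([CH:3]=[CH2:1])cs1.N#Cc1cccc([C:6](=[O:2])[O:4][OH:9])c1>>c1cc([C@H:3]2[CH2:1][O:9]2)cs1.N#Cc1cccc([C:6]([OH:2])=[O:4])c1`. As drawn, from left to right, this step is an epoxidation of an alkene by a peracid (the Prilezhaev reaction). Partner A is `[CH2:1]=[CH:3]c1ccsc1`, which bears C1 and C3, and partner B is `N#Cc1cccc([C:6](=[O:2])[O:4][OH:9])c1`, which bears O2, O4, C6, O9 and H9.

I read the labels one by one. C3 carries the thiophene ring. C1 is the methylene end of the double bond. The sulfur sits in the ring of partner A, and no bond to it changes. C6 carries O2 as its carbonyl oxygen and O4 as the link to the peroxide. O9 is the outer peroxide oxygen and holds H9. The cyano group stands on the benzene ring of partner B and takes no part in the bond changes. Three bonds form: C1-O9, C3-O9 and H9-O2. Two break: O9-O4 and O9-H9. C1-C3 drops to a single bond. O4-C6 rises to a double bond. C6-O2 drops to a single bond. So O9 moves over to the alkene carbons, and H9 moves over to O2.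

Now I follow the forecaster's reasoning. The forecaster reasoned that the thiophene ring would donate into the double bond. It thought the cyano group would make the peroxide oxygen more electrophilic. Both effects should lower the barrier. The forecaster argued that the ring would stabilise positive character at C3. O9 should then come closer to C1, and C3 should trail. The forecaster pictured the oxygen-oxygen bond only partly stretched at the saddle point. It expected both new carbon-oxygen bonds to be long against their final values. It concluded that the transition state would be early.

Now the calculation, one question at a time. Energy comes first, then geometry, then bond orders. The level is B3LYP-D3(BJ)/def2-TZVP//B3LYP-D3(BJ)/def2-SVP in the gas phase and the energies are given in electronic energy, unless something else is named; a barrier is counted from the complex of the two partners. How high is the climb? The calculation gives an 18.5 kcal/mol barrier in electronic energy above the complex of the two partners at B3LYP-D3(BJ)/def2-TZVP//B3LYP-D3(BJ)/def2-SVP in the gas phase. The blind forecast of 13.0 kcal/mol for the barrier in electronic energy above the complex of the two partners at B3LYP-D3(BJ)/def2-TZVP//B3LYP-D3(BJ)/def2-SVP in the gas phase was 5.5 kcal/mol too low. The step ends with a -47.8 kcal/mol reaction energy in electronic energy between the minima at the two ends of the path at B3LYP-D3(BJ)/def2-TZVP//B3LYP-D3(BJ)/def2-SVP in the gas phase. Where does the cost of the climb sit? The electronic distortion energy of partner B at B3LYP-D3(BJ)/def2-SVP in the gas phase, 23.5 kcal/mol, is larger than that of partner A, 1.7 kcal/mol. Against it stands an electronic interaction energy of -16.0 kcal/mol between the two distorted partners at the transition state at B3LYP-D3(BJ)/def2-SVP in the gas phase.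

I go to the saddle point. It carries a single imaginary frequency of 449i cm-1. Which bonds move in that mode? Of the stretching of the several forming and breaking bonds in the imaginary mode, C1-O9 makes up 46%, and of the stretching of the several forming and breaking bonds in the imaginary mode, O9-O4 makes up 33%.

Now the two carbon-oxygen contacts, one at a time. The optimised structure has a C1-O9 distance of 1.99 Å at the transition state. The forecast of 2.02 Å for C1-O9 was 0.03 Å too long, which counts as a hit. At the other alkene carbon the geometry shows a C3-O9 distance of 2.36 Å. The forecast of 2.28 Å for C3-O9 was 0.08 Å too short, which counts as a hit. For scale, the path finishes with a C1-O9 distance of 1.43 Å at the product end of the path and a C3-O9 distance of 1.45 Å. The peroxide link comes next. It begins with an O9-O4 distance of 1.42 Å at the reactant end of the path and reaches an O9-O4 distance of 1.80 Å at the transition state. Around H9 I find an O9-H9 distance of 1.00 Å and an H9-O2 distance of 1.70 Å.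

Lengths are one ruler, and I want a second. The bond orders are of Wiberg's kind, in the IAO basis and the charges are IAO charges, at B3LYP-D3(BJ)/def2-SVP. How far has each bond come? At the carbons, the bond order of C1-O9 at the transition state, 0.35, is larger than that of C3-O9, 0.17. C1-O9 stands at 38% of its change in bond order at the transition state, and C3-O9 stands at 19% of its change in bond order. Along the path C3-O9 lags behind C1-O9. On the peroxide side, O9-O4 stands at 45% of its change in bond order at the transition state. Around H9, H9-O2 stands at 8% of its change in bond order, and O9-H9 stands at 6% of its change in bond order. Along the path H9-O2 and O9-H9 change together. The path runs in two stages through a single transition state, with no minimum between them. The several forming and breaking bonds have made 23% of their change in bond order on average at the transition state. The blind forecast that the transition state would be early holds: the saddle point is early.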